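`C1C[N+:6]([O-:5])=[CH:4]C1.C[N:2]=[C:8]=O`

Let us begin with the ring of five atoms in which the bonds change: C4, N2, C8, O5 and N6, closing back on C4. Here is the reaction as drawn, with those labels on the atoms: `C1C[N+:6]([O-:5])=[CH:4]C1.C[N:2]=[C:8]=O>>C[N:2]1[C@H:4]2CCC[N:6]2[O:5][C:8]1=O`. As drawn, from left to right, this step is a 1,3-dipolar cycloaddition of a nitrone to an isocyanate.

Take the left-hand molecule, `[O-:5][N+:6]1=[CH:4]CCC1`. N6 stands in its ring, double-bonded to C4 and singly bonded to O5; N6 bears the positive formal charge and O5 the negative one. The right-hand molecule, `C[N:2]=[C:8]=O`, carries a methyl group on N2, and N2 is double-bonded to C8, which holds a second double bond to its own oxygen. In the product, `C[N:2]1[C:8](=O)[O:5][N:6]2CCC[C@@H:4]21`, C8 keeps that oxygen as a carbonyl group, and a new ring stands fused to the old one through C4 and N6. Two bonds form, C4-N2 and O5-C8. C4-N6 and N2-C8 each drop to a single bond. The computed transition state is exo.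

Two conventions go on the board now. Unless something else is named, an energy here is an electronic energy at B3LYP-D3(BJ)/def2-SVP in the gas phase and a barrier is counted from the complex of the two partners. Further, by bond order is meant the Wiberg bond order in the IAO basis, by charge the IAO charge.

We put our eyes on the two pairs of atoms, C4 with N2 and O5 with C8. Once 2% of the stretch of the path in which the bonds change lies behind, the electronic energy at B3LYP-D3(BJ)/def2-SVP in the gas phase has come to 11.7 kcal/mol above the complex of the two partners; C4-N2 measures 2.80 Å (bond order 0.02), O5-C8 measures 2.31 Å (0.09).

Where does the transition state lie? The transition state lies at 48% of the stretch of the path in which the bonds change.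

How high does it stand? The climb comes out as a barrier that comes to 20.1 kcal/mol above the complex of the two partners, in electronic energy at B3LYP-D3(BJ)/def2-SVP in the gas phase. Beside it stands a barrier that comes to 17.0 kcal/mol above the complex of the two partners, in electronic energy at ωB97M-V/def2-TZVP//B3LYP-D3(BJ)/def2-SVP in the gas phase.

How far have the bond changes come at that saddle point? Judged by how far the bond changes have come at the transition state, 37% on average (under 40% early, over 60% late), the transition state is early; the per cent of the stretch says where it lies on the way, which is another measure.

Which of the two new bonds has come further there? O5-C8 is further along than C4-N2 at the transition state.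

Do the two bonds change together or one after the other? Along the path O5-C8 changes before C4-N2.

Where does each of them reach half of its change? O5-C8 reaches half of its change at 44% of the stretch of the path in which the bonds change, and C4-N2 reaches half of its change at 69% of that stretch. Along the path the bonds change in one stage.

Our eyes go back to C4 with N2 and to O5 with C8. Once 97% of the stretch of the path in which the bonds change lies behind, the electronic energy at B3LYP-D3(BJ)/def2-SVP in the gas phase has come to 5.5 kcal/mol below the complex of the two partners; C4-N2 measures 1.62 Å (bond order 0.87), O5-C8 measures 1.39 Å (0.97). From the point at 97% of that stretch the energy has 15.6 kcal/mol yet to fall to the minimum at the product end of the path. The calculation gives a -21.1 kcal/mol reaction energy between the minima at the two ends of the path, in electronic energy at B3LYP-D3(BJ)/def2-SVP in the gas phase. With the geometries unchanged, a better level, ωB97M-V/def2-TZVP, gives this step a reaction energy of -28.2 kcal/mol.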